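`C[CH:4](C)/[C:8](N)=[N:3]\[CH:1]=[CH2:5]`

C4 is the central carbon of an isopropyl group and is bound to C8. C8 also bears an amino group and stands in a double bond to N3. N3 in turn carries a vinyl group, attached through C1, with C5 as its methylene end. The step as drawn is `C[CH:4](C)/[C:8](N)=[N:3]\[CH:1]=[CH2:5]>>C[CH:4](C)[CH2:5]/[CH:1]=[N:3]\[C-:8]=[NH2+]`. A new bond C4-C5 forms and C4-C8 breaks, so the isopropyl group passes from C8 to the methylene end of the vinyl group. In the same step C1-C5 drops to a single bond and C1-N3 rises to a double bond. As drawn on the right, C8 carries a formal negative charge beside a nitrogen with a formal positive charge.

The forecaster reasoned that this exchange of a neutral conjugated vinyl amidine for a carbene-like, charge-separated species would be strongly endothermic. Such a step should have a late transition state, close in geometry to the product. The forecaster judged the shift to be of a forbidden type and expected its intrinsic cost to add to the endothermicity in the barrier. It expected C4-C8 to stretch and essentially break first, with C4-C5 forming only afterwards as the isopropyl fragment collapsed onto C5. The path should then run in two stages, a loosening stage and a recombination stage.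

What follows is electronic energy at B3LYP-D3(BJ)/def2-SVP in the gas phase wherever nothing else is named, with each barrier counted from the minimum at the reactant end of the path. By bond order is meant the Wiberg bond order in the IAO basis. The atoms to look at are C4, C5 and C8: 24% into the stretch of the path in which the bonds change, the electronic energy at B3LYP-D3(BJ)/def2-SVP in the gas phase stands at 58.8 kcal/mol above the minimum at the reactant end of the path; C4-C5 is 2.53 Å long (bond order 0.07), C4-C8 is 2.04 Å long (0.73). Where does the transition state lie? The transition state lies at 56% of the stretch of the path in which the bonds change. How do C4-C5 and C4-C8 stand at that point? 56% into the stretch of the path in which the bonds change, the electronic energy at B3LYP-D3(BJ)/def2-SVP in the gas phase stands at 79.0 kcal/mol above the minimum at the reactant end of the path; C4-C5 is 2.21 Å long (bond order 0.45), C4-C8 is 2.34 Å long (0.35). The blind forecast that the transition state would be late does not hold: judged by how far the bond changes have come, the transition state is central. The climb to this saddle point comes out as a barrier in electronic energy above the minimum at the reactant end of the path at B3LYP-D3(BJ)/def2-SVP in the gas phase that comes to 79.0 kcal/mol. Beside it stands a barrier in electronic energy above the minimum at the reactant end of the path at ωB97M-V/def2-TZVP//B3LYP-D3(BJ)/def2-SVP in the gas phase that comes to 84.1 kcal/mol. As for the energy of the climb, the blind forecast of 62.0 kcal/mol for the barrier in electronic energy above the minimum at the reactant end of the path at B3LYP-D3(BJ)/def2-SVP in the gas phase was 17.0 kcal/mol too low. Do the two bonds change together or one after the other? The blind forecast that C4-C8 would change before C4-C5 along the path stays open: the calculation does not settle it. Regarding the shape of the path, the forecast that the path would run in two stages does not hold: the path runs in one stage. Look again at C4-C5 and C4-C8: 96% into the stretch of the path in which the bonds change, the electronic energy at B3LYP-D3(BJ)/def2-SVP in the gas phase stands at 54.7 kcal/mol above the minimum at the reactant end of the path; C4-C5 is 1.72 Å long (bond order 0.92), C4-C8 is 2.62 Å long (0.04). At 96% of that stretch the path is not yet at its end: the energy there lies 30.1 kcal/mol above the minimum at the product end of the path. The step as a whole comes with a reaction energy in electronic energy between the minima at the two ends of the path at B3LYP-D3(BJ)/def2-SVP in the gas phase that comes to 24.6 kcal/mol.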